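`CC[N+:1](=[CH2:8])[O-:3].c1coc(C[C:6]#[CH:5])n1`

Let us start at the board with the ring of five atoms in which the bonds change: C8, N1, O3, C6 and C5. Here is the whole step as drawn: `CC[N+:1](=[CH2:8])[O-:3].c1coc(C[C:6]#[CH:5])n1>>CC[N:1]1[CH2:8][CH:5]=[C:6](Cc2ncco2)[O:3]1`. As drawn, from left to right, this step is a 1,3-dipolar cycloaddition of a nitrone to an alkyne.

We read the left side slowly. In the nitrone `[CH2:8]=[N+:1]([O-:3])CC`, N1 bears an ethyl group and a positive formal charge, O3 bears a negative formal charge, and C8 is a methylene end joined to N1 by a double bond. In the alkyne `[CH:5]#[C:6]Cc1ncco1`, C5 is the terminal carbon, still holding its hydrogen, and C6 is the internal carbon. C6 carries a methylene group. That group leads to a five-membered ring with one oxygen and one nitrogen in it.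

Now the right side. Two bonds form: C8-C5 joins the methylene end of the nitrone to the terminal carbon, and O3-C6 joins the oxygen to the internal carbon. C8-N1 drops to a single bond. C5-C6, a triple bond on the left, is drawn as a double bond on the right. N1 keeps its ethyl group and stays bound to both O3 and C8, and the ring closes through these atoms. The formal charges on N1 and O3 are gone from the drawing.

The drawing leaves open the place of the transition state and the height of the climb. We fix the meaning of our numbers here: what follows is electronic energy at B3LYP-D3(BJ)/def2-SVP in the gas phase wherever nothing else is named, with each barrier counted from the complex of the two partners. For the bonds, bond orders are Wiberg bond orders in the IAO basis.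

Where does the transition state lie on the path? The transition state comes at 41% of the stretch of the path in which the bonds change. We look at C8-C5 and O3-C6 at that place. The point at 41% of the stretch of the path in which the bonds change has an electronic energy at B3LYP-D3(BJ)/def2-SVP in the gas phase of 13.9 kcal/mol above the complex of the two partners, with 2.17 Å for C8-C5 (bond order 0.36), 2.14 Å for O3-C6 (0.29).

How high is the climb? It comes out as a barrier of 13.9 kcal/mol above the complex of the two partners, in electronic energy at B3LYP-D3(BJ)/def2-SVP in the gas phase, beside a barrier of 16.8 kcal/mol above the complex of the two partners, in electronic energy at ωB97M-V/def2-TZVP//B3LYP-D3(BJ)/def2-SVP in the gas phase.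

How far have the two forming bonds come at the transition state? The two forming bonds have made 31% of their change in bond order at the transition state, on average: by that measure (under 40% early, over 60% late) it is early; where it lies on the way, in per cent of the stretch, is another measure.

The path runs in one stage.

Now we return to C8-C5 and O3-C6, further down the path. The point at 75% of the stretch of the path in which the bonds change has an electronic energy at B3LYP-D3(BJ)/def2-SVP in the gas phase of 8.9 kcal/mol below the complex of the two partners, with 1.73 Å for C8-C5 (bond order 0.85), 1.77 Å for O3-C6 (0.73).

The path goes on beyond the point at 75% of that stretch: the energy there is still 35.6 kcal/mol above the minimum at the product end of the path. The step as a whole comes to a reaction energy of -44.5 kcal/mol between the minima at the two ends of the path, in electronic energy at B3LYP-D3(BJ)/def2-SVP in the gas phase.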